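`C/[N:3]=[N+:5](\C)[N-:1]C.Cl[C:4]#[CH:6]>>C[N:3]1[N:5](C)[N:1](C)[C:4](Cl)=[CH:6]1`

`C/[N:3]=[N+:5](\C)[N-:1]C.FC(F)(F)[C:4]#[CH:6]>>C[N:3]1[N:5](C)[N:1](C)[C:4](C(F)(F)F)=[CH:6]1`

Taken from left to right as drawn, each of the two reactions is a 1,3-dipolar cycloaddition of an azimine to an alkyne.

The two drawings differ at one place: the chloro member has a chlorine atom where the trifluoromethyl member has a trifluoromethyl group. On the left-hand side of each reaction stand two separate molecules. One is the azimine, a chain of the three nitrogens N3, N5 and N1, each with a methyl group, drawn with a double bond N3-N5, a positive charge on N5 and a negative charge on N1. The other is an alkyne with a triple bond C6-C4 and a hydrogen on C6. On the right-hand side of each reaction stands one molecule, a ring of five atoms running N3, N5, N1, C4, C6 and back to N3. The right-hand side has two new bonds that the left-hand side lacks, N3-C6 and N1-C4. N3-N5 drops to a single bond, C6-C4 drops to a double bond, and the formal charges on N5 and N1 are gone. The changed group sits directly on C4, an atom whose bonds change: on the alkyne carbon on the left-hand side, and on the ring carbon bonded to N1 on the right-hand side.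

The same structures, those optimised at B3LYP-D3(BJ)/def2-SVP, are used at both levels; for both members the reaction energy is taken between the separate, relaxed molecules of the two sides, right-hand side less left-hand side; which member has the lower, that is the more negative, reaction energy is said only for differences above 1.0 kcal/mol; what is compared throughout is the electronic reaction energy in the gas phase. Taken at B3LYP/def2-SVP, the reaction energy is -52.5 kcal/mol in the chloro member's case and -54.3 kcal/mol in the trifluoromethyl member's; the difference comes to 1.8 kcal/mol, and the lower value belongs to the trifluoromethyl member. At B3LYP-D3(BJ)/def2-SVP the chloro member shows a reaction energy of -59.3 kcal/mol, the trifluoromethyl member one of -61.2 kcal/mol; the difference comes to 1.9 kcal/mol, and the lower value belongs to the trifluoromethyl member. Subtracting the chloro member's reaction energy from the trifluoromethyl member's gives the energy of a formal exchange: the trifluoromethyl member's reaction forwards, the chloro member's backwards. As the level changes, the chloro member's reaction energy shifts by -6.8 kcal/mol, the trifluoromethyl member's by -6.9 kcal/mol; the difference reads -1.8 kcal/mol at B3LYP/def2-SVP and -1.9 kcal/mol at B3LYP-D3(BJ)/def2-SVP and so changes by 0.1 kcal/mol. Within the class (590 counted pairs from 390 reactions), a pair's difference changes by a median of 0.5 kcal/mol, against 8.0 kcal/mol for a reaction energy alone, both as sizes; in eight pairs out of ten the change is 0.9 kcal/mol or less; for the 477 pairs that can be ranked at B3LYP/def2-SVP, the ranking at B3LYP-D3(BJ)/def2-SVP is the same in 439, reversed in none and too close to call in 38; this pair was itself counted for the class. For a pair of the class that was not counted, take the difference at B3LYP-D3(BJ)/def2-SVP to be its value at B3LYP/def2-SVP: within 0.9 kcal/mol of that value eight times out of ten; the ranking is kept in 439 of 477 ranked pairs; for a single reaction energy the median shift is 8.0 kcal/mol: at least twice a difference's 0.5 kcal/mol; what is measured is the change of level, not the error of either level. This pair: a change of 0.1 kcal/mol in the difference, within the 0.9 kcal/mol that covers eight pairs in ten; and the trifluoromethyl member keeps the lower reaction energy from B3LYP/def2-SVP to B3LYP-D3(BJ)/def2-SVP.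

How often such an estimate holds was counted on some computed cases of the class; for further cases it may hold less often.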